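`c1csc([C:3]#[N+:7][O-:6])c1.C[CH:1]=[S:8]`

The ring to track has five atoms, C3, N7, O6, C1 and S8, and it closes in `c1csc([C:3]#[N+:7][O-:6])c1.C[CH:1]=[S:8]>>C[C@@H:1]1[O:6][N:7]=[C:3](c2cccs2)[S:8]1`. The step drawn here, read from left to right, is a 1,3-dipolar cycloaddition of a nitrile oxide to a thiocarbonyl group.

Reading the drawing: C3 carries the thienyl group and is triply bonded to N7, which is bonded to O6; C1 carries the methyl group and is doubly bonded to S8. Two bonds form, C3-S8 and O6-C1, and each joins one partner to the other. S8-C1 drops to a single bond. C3-N7 is drawn triple in `[O-:6][N+:7]#[C:3]c1cccs1` and double in `C[C@@H:1]1[O:6][N:7]=[C:3](c2cccs2)[S:8]1`. N7 bears a plus charge and O6 a minus charge on the left side; the product is drawn with neither.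

Now the question for these notes. When I write "the barrier" of this step, which number do I mean? Which kind of energy, and counted from what zero? Everything below belongs to one and the same saddle point.

Unless something else is named, an energy here is an electronic energy at ωB97M-V/def2-TZVP on geometries from B3LYP-D3(BJ)/def2-SVP in the gas phase and a barrier is counted from the separated molecules. On that convention the calculation has a barrier of 2.9 kcal/mol above the separated molecules, in electronic energy at ωB97M-V/def2-TZVP//B3LYP-D3(BJ)/def2-SVP in the gas phase.

Now through the kinds of energy, one at a time. Zero-point energy is the first correction, and with it the step shows a barrier of 3.7 kcal/mol above the separated molecules, in electronic energy with zero-point energy at ωB97M-V/def2-TZVP//B3LYP-D3(BJ)/def2-SVP in the gas phase. The enthalpy of activation is the difference in enthalpy between the transition state and the starting point of the count. For this step that term comes out as a barrier of 3.4 kcal/mol above the separated molecules, in enthalpy at ωB97M-V/def2-TZVP//B3LYP-D3(BJ)/def2-SVP in the gas phase. Free energy is the next kind, and the first entry for it is a barrier of 15.6 kcal/mol above the separated molecules, in free energy (harmonic, 1 atm) at ωB97M-V/def2-TZVP//B3LYP-D3(BJ)/def2-SVP in the gas phase. The treatment of the low modes is a further choice, and it leads to a barrier of 16.4 kcal/mol above the separated molecules, in free energy (low modes after Grimme, 1 atm) at ωB97M-V/def2-TZVP//B3LYP-D3(BJ)/def2-SVP in the gas phase. The standard state is the remaining switch, and it brings a barrier of 13.7 kcal/mol above the separated molecules, in free energy (harmonic, 1 M) at ωB97M-V/def2-TZVP//B3LYP-D3(BJ)/def2-SVP in the gas phase. With both choices made, the calculation ends at a barrier of 14.5 kcal/mol above the separated molecules, in free energy (low modes after Grimme, 1 M) at ωB97M-V/def2-TZVP//B3LYP-D3(BJ)/def2-SVP in the gas phase.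

Next, the zero. The two partners can be counted as separated molecules, or as the complex they form at the reactant end of the path. From that complex the step has a barrier of 8.6 kcal/mol above the complex of the two partners, in electronic energy at ωB97M-V/def2-TZVP//B3LYP-D3(BJ)/def2-SVP in the gas phase. In free energy, the same starting point carries a barrier of 10.0 kcal/mol above the complex of the two partners, in free energy (low modes after Grimme, 1 M) at ωB97M-V/def2-TZVP//B3LYP-D3(BJ)/def2-SVP in the gas phase. How far apart do the two zeros lie? Counted from the complex of the two partners the barrier in electronic energy at B3LYP-D3(BJ)/def2-SVP in the gas phase is 7.9 kcal/mol higher than counted from the separated molecules. The depth of the complex is no sharp number here: in a double-zeta basis close partners borrow each other's basis functions, and that lowers both the complex and the transition state by a few kcal/mol against the separated molecules.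

Where does the step lead, once the ring in `C[C@@H]1ON=C(c2cccs2)S1` stands closed? The path shows a reaction energy of -44.3 kcal/mol between the minima at the two ends of the path, in electronic energy at ωB97M-V/def2-TZVP//B3LYP-D3(BJ)/def2-SVP in the gas phase. The geometry method gives a reaction energy of -34.0 kcal/mol between the minima at the two ends of the path, in electronic energy at B3LYP-D3(BJ)/def2-SVP in the gas phase.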